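I read the drawing of the trifluoromethyl member: `C[C:7](C)([CH2:5]C(F)(F)F)[N+:4](C)(C)[O-:9]`. C7 carries two methyl groups and N4. N4 carries two methyl groups and O9, with a formal plus on N4 and a formal minus on O9. C5 is bonded to C7 and carries H5. The other member is `C[C:7](C)([CH2:5]CC#N)[N+:4](C)(C)[O-:9]`. Everything I just listed stays put. The one change is the group on C5, an atom that itself reacts. In the trifluoromethyl member that group is bonded straight to C5. In the cyanomethyl member a methylene stands between C5 and the cyano group.

Now the whole step, drawn for the trifluoromethyl member: `C[C:7](C)([CH2:5]C(F)(F)F)[N+:4](C)(C)[O-:9]>>C[C:7](C)=[CH:5]C(F)(F)F.C[N:4](C)[OH:9]`. H5-O9 forms. H5-C5 breaks, and C7-N4 breaks. C5-C7 rises to a double bond. I commit to that list for both members.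

What should the change on C5 do? The forecaster reasoned that the comparison would come down to how each group handles negative charge on C5 as H5 moves to O9. It expected the directly bonded trifluoromethyl group to stabilise that charge strongly. It thought the methylene would weaken the pull of the cyano group. The forecaster expected the trifluoromethyl member to have the lower barrier, and it guessed a size for the gap between the two members.

Energies are given in electronic energy at ωB97M-V/def2-TZVP//B3LYP-D3(BJ)/def2-SVP in the gas phase and a barrier is counted from the reactant at its lowest located minimum, unless something else is named. The blind forecast that the trifluoromethyl member would have the lower barrier holds: the barrier in electronic energy above the reactant at its lowest located minimum at ωB97M-V/def2-TZVP//B3LYP-D3(BJ)/def2-SVP in the gas phase for the trifluoromethyl member, 19.9 kcal/mol, is lower than that for the cyanomethyl member, 25.7 kcal/mol. Side by side, the barrier in electronic energy above the reactant at its lowest located minimum at ωB97M-V/def2-TZVP//B3LYP-D3(BJ)/def2-SVP in the gas phase of the cyanomethyl member lies 5.8 kcal/mol above that of the trifluoromethyl member. On the size of that difference, the blind forecast of 3.0 kcal/mol for the gap by which the trifluoromethyl member would lie below the other, both barriers taken in electronic energy above the reactant at its lowest located minimum at ωB97M-V/def2-TZVP//B3LYP-D3(BJ)/def2-SVP in the gas phase, came out 2.8 kcal/mol too small.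

Now I open up the two transition states. Bond orders are Wiberg bond orders in the IAO basis and charges are IAO charges, at B3LYP-D3(BJ)/def2-SVP. I go straight to C5, the atom that carries the change. The charge on C5 at the transition state of the trifluoromethyl member, -0.37 e, is more negative than that at the transition state of the cyanomethyl member, -0.29 e.

Now the bonds, one member at a time. At the transition state of the trifluoromethyl member, H5-O9, H5-C5 and C7-N4 are about equally far along. H5-C5 and H5-O9 are about equally far along at the transition state of the cyanomethyl member. How evenly do the bonds change overall? The synchronicity at the transition state of the trifluoromethyl member, 0.98, is larger than that at the transition state of the cyanomethyl member, 0.91. Where on the path do the two saddle points sit? The transition state is central in both members. I take the remaining quantities at the saddle point in one go: the two members are about the same in the mean share of their change in bond order that the three forming and breaking bonds have made, the charge on H5, the charge on C7, the charge on N4 and the charge on O9, all at the transition state.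

Where does the step end? The reaction energy in electronic energy between the separate, relaxed molecules of the two sides at ωB97M-V/def2-TZVP//B3LYP-D3(BJ)/def2-SVP in the gas phase for the cyanomethyl member, 4.6 kcal/mol, is higher than that for the trifluoromethyl member, 3.0 kcal/mol. Last comes one more pair of barriers: the barrier in electronic energy above the reactant at its lowest located minimum at B3LYP-D3(BJ)/def2-SVP in the gas phase for the trifluoromethyl member, 11.8 kcal/mol, is lower than that for the cyanomethyl member, 15.5 kcal/mol.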